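The problem as it is set. Take the step `C[C:3]1([CH:4](C)C)[C:9](=O)[CH2:2]1>>C[C:3]([C:9](=O)[CH:4](C)C)=[CH2:2]`, in which the reactant `CC(C)C1(C)CC1=O` gives the single product `C=C(C)C(=O)C(C)C`. How high is the barrier, and what is the reaction energy? The convention for the answer: the level is B3LYP-D3/TZVP in the gas phase and the energies are given in electronic energy, unless something else is named; a barrier is counted from the reactant as the data set optimised it on its own. The RGD1 data set gives the energies, at B3LYP-D3/TZVP; ours, on the set's geometries, are the bond orders and charges, at B3LYP-D3(BJ)/def2-SVP; the set assigned the saddle point to this reaction with a trained classifier, and it reports no path followed from it at a DFT level. The data set lists this step in the opposite direction: the side told here as the reactant is the one that it lists as the product, and the barrier told here is counted from the data set's own energies of the saddle point and of that side.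

I read the structures before anything else. The reactant holds a ring of three carbons: C3, C9 and C2. C9 is the carbonyl carbon. C2 is a methylene carbon. C3 has four carbon neighbours: a methyl group, the isopropyl carbon C4, and the two ring partners.

Now the product. The ring is gone. C9 keeps its oxygen and its bond to C3, and it now bears C4. C2 is a terminal methylene carbon, bonded to C3 alone.

I commit to the bond list. C9-C2 breaks, which opens the ring. C4-C3 breaks, and C4-C9 forms, so the isopropyl group changes its seat from one carbon to the neighbour. C3-C2 rises to a double bond. The reacting atoms C4, C3, C2 and C9 make a ring of four atoms at the transition state.

Next question: what would I guess without a computer? The forecaster reasoned that the opening of the small ring and the conjugated enone give a driving force. It reasoned that two carbon-carbon bonds have to stretch at once, and that a shift across an opening ring is geometrically awkward. The barrier was therefore expected to be moderate rather than extreme. The forecaster pictured C4 bridging roughly between C3 and C9. It expected the breaking bond from C4 to be somewhat shorter than the forming one, since it thought the shift comes behind the ring opening and the product should lie much lower in energy.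

Now the geometry of the saddle point. The calculation gives C4-C3 at 2.20 Å and C9-C2 at 2.34 Å and C4-C9 at 2.50 Å at the transition state. On the breaking bond of the migrating carbon: the forecast of 1.98 Å for C4-C3 was 0.22 Å too short. On the forming bond: the forecast of 2.12 Å for C4-C9 was 0.38 Å too short.

How far has each bond come? I need a measure: the charges are IAO charges and the bond orders are of Wiberg's kind, in the IAO basis, at B3LYP-D3(BJ)/def2-SVP on the data set's geometries. The calculation gives a C4-C3 bond order of 0.32 at the transition state and a C4-C9 bond order of 0.18. For the ring bond it gives a C9-C2 bond order of 0.20. As shares of the change: C4-C3 stands at 67% of its change in bond order, and C4-C9 stands at 18% of its change in bond order. For the ring bond, C9-C2 stands at 81% of its change in bond order. I set the new bond against each breaking one: at the transition state, C4-C3 is further along than C4-C9, and at the transition state, C9-C2 is further along than C4-C9. The future double bond shows a C3-C2 bond order of 1.25 at the transition state. Over the whole set, on average the three forming and breaking bonds stand at 55% of their change in bond order, and the saddle point is central.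

Where does the charge sit? The calculation finds C9 with a charge of 0.44 e at the transition state and C2 with a charge of -0.50 e. The migrating carbon and its old seat appear as C4 with a charge of -0.10 e and C3 with a charge of -0.04 e.

Now the height. The calculation gives a 59.8 kcal/mol barrier in electronic energy at B3LYP-D3/TZVP in the gas phase (above the reactant as the data set optimised it on its own). On the barrier: the blind forecast of 36.0 kcal/mol for the barrier in electronic energy at B3LYP-D3/TZVP in the gas phase (above the reactant as the data set optimised it on its own) was 23.8 kcal/mol too low.

Then the balance of the two sides. The calculation gives a reaction energy in electronic energy at B3LYP-D3/TZVP in the gas phase (between the molecules of the two sides, each as the data set optimised it on its own) that comes to -25.5 kcal/mol. For the way back it gives a reverse barrier of 85.2 kcal/mol in electronic energy at B3LYP-D3/TZVP in the gas phase (above the product as the data set optimised it on its own).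

In short: a barrier of 59.8 kcal/mol in electronic energy at B3LYP-D3/TZVP in the gas phase (above the reactant as the data set optimised it on its own); a reaction energy of -25.5 kcal/mol in electronic energy at B3LYP-D3/TZVP in the gas phase (between the molecules of the two sides, each as the data set optimised it on its own).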